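Which bonds change in this step, between which atoms, and what barrier does it have?

In the reaction as drawn, `C/[N:3]=[N+:1](\C)[N-:9]c1c(F)c(F)c(F)c(F)c1F.C[C:7]#[CH:5]>>C[N:3]1[N:1](C)[N:9](c2c(F)c(F)c(F)c(F)c2F)[C:7](C)=[CH:5]1`, methyl groups sit on N3 and N1, a pentafluorophenyl group sits on N9, a methyl group sits on C7 and a hydrogen sits on C5. The step drawn here, read from left to right, is a 1,3-dipolar cycloaddition of an azimine to an alkyne.

The azimine is an open chain of three nitrogens, N3, N1 and N9. N3 is joined to N1 by a double bond and carries one methyl group. N1, the middle atom, carries another methyl group and the formal positive charge. N9 is the end atom with the formal negative charge, and it is bound to a benzene ring in which each of the five remaining ring carbons bears a fluorine. The alkyne is propyne, with its triple bond between C7 and C5. C7 is the inner alkyne carbon, bound to a methyl group, and C5 is the terminal carbon, bearing hydrogen.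

The two end nitrogens of the chain are the atoms that bond to the alkyne. Two bonds form: N3-C5 is a new bond, joining the methyl-bearing nitrogen to the hydrogen-bearing carbon, and N9-C7 is a new bond, joining the aryl-bearing nitrogen to the methyl-bearing carbon. N3-N1 drops to a single bond. C5-C7, triple in propyne, is drawn as a double bond in the product. N1-N9 is drawn single on both sides of the arrow. The product holds a new five-membered ring of three nitrogens and two carbons, and it is drawn with no formal charges.

Geometries from B3LYP-D3(BJ)/def2-SVP; on them electronic energies in the gas phase, barriers from the separated molecules. This step's barrier is 20.1 kcal/mol at M06-2X/def2-TZVP and 19.8 kcal/mol at ωB97M-V/def2-TZVP: it moves by -0.3 kcal/mol. For that change the class's median is -0.9 kcal/mol over 255 steps computed alike; eight of ten lie between -1.7 kcal/mol and -0.2 kcal/mol; this step lies inside that span. Add the class's median to a barrier at M06-2X/def2-TZVP: in eight of ten or more of these steps the sum lay within 0.8 kcal/mol of the barrier at ωB97M-V/def2-TZVP; on a next step of the class allow for as much. This step's own sum, 19.2 kcal/mol, misses its barrier at ωB97M-V/def2-TZVP by 0.6 kcal/mol: within the allowance.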